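Start with what sits where. The nitrile imine is `Cl[C:1]#[N+:6][N-:3]c1ccccc1`: chlorine on C1, a phenyl ring on N3, and N6 between them with no substituent, carrying the formal plus charge while N3 carries the formal minus. The alkyne is `C[C:2]#[C:9]CO`: a methyl group on C2 and a hydroxymethyl group on C9. The two alkyne ends carry different groups, so the two molecules can meet in two orientations.

Path 1 is `Cl[C:1]#[N+:6][N-:3]c1ccccc1.C[C:2]#[C:9]CO>>C[c:2]1[c:1](Cl)[n:6][n:3](-c2ccccc2)[c:9]1CO`. Here C1-C2 forms and N3-C9 forms. The product is `Cc1c(Cl)nn(-c2ccccc2)c1CO`, with the methyl group next to the carbon that bears chlorine and the hydroxymethyl group next to the nitrogen that bears phenyl. Path 2 is `Cl[C:1]#[N+:6][N-:3]c1ccccc1.C[C:2]#[C:9]CO>>C[c:2]1[n:3](-c2ccccc2)[n:6][c:1](Cl)[c:9]1CO`. Here C1-C9 forms and N3-C2 forms. The product is `C[c:2]1[c:9](CO)[c:1](Cl)[n:6][n:3]1-c1ccccc1`, with the two groups swapped. Each product has a five-membered ring made of C1, N6, N3 and the two alkyne carbons.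

From the structures alone, the forecaster reasoned that the broad phenyl group on N3 should take the methyl group as its neighbour. The forecaster expected that the larger hydroxymethyl group would approach the carbon end. That arrangement would be path 2. The forecaster argued that the filled orbital of the nitrile imine would do the main work, with its largest lobe on C1. It reasoned that the methyl group would push the empty orbital coefficient of the alkyne onto C9, which is probably mistaken, as a methyl group usually leaves that coefficient larger on the carbon that bears it, here C2. On the forecaster's premise, the best orbital match would then be C1 with C9, again path 2. It reasoned that two small saturated groups would give a real but not large distinction. The forecaster expected that path 2 would have the lower barrier.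

What follows is electronic energy at ωB97M-V/def2-TZVP on geometries from B3LYP-D3(BJ)/def2-SVP in the gas phase wherever nothing else is named, with each barrier counted from the separated molecules. The blind forecast that path 2 would have the lower barrier does not hold: the barrier in electronic energy above the separated molecules at ωB97M-V/def2-TZVP//B3LYP-D3(BJ)/def2-SVP in the gas phase on path 1, 2.7 kcal/mol, is lower than that on path 2, 5.0 kcal/mol. As to the size of the separation, the blind forecast of 1.5 kcal/mol for the gap by which path 2 would lie below the other, both barriers taken in electronic energy above the separated molecules at ωB97M-V/def2-TZVP//B3LYP-D3(BJ)/def2-SVP in the gas phase, came out 3.8 kcal/mol too large.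

Now the two barriers as a pair. Set side by side, the barrier in electronic energy above the separated molecules at ωB97M-V/def2-TZVP//B3LYP-D3(BJ)/def2-SVP in the gas phase of path 2 lies 2.3 kcal/mol above that of path 1. Path 1 is favoured over path 2, of the paths computed.

What do the two transition states look like? By bond order is meant the Wiberg bond order in the IAO basis, by charge the IAO charge, at B3LYP-D3(BJ)/def2-SVP. The transition state is early in both paths. The two paths are about the same in the mean share of their change in bond order that the two forming bonds have made and the charge on N3, all at the transition state.

Next, the balance between the two forming bonds. The synchronicity at the transition state of path 1, 0.75, is smaller than that at the transition state of path 2, 0.82. Within the second path, C1-C9 and N3-C2 are about equally far along at the transition state of path 2.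

Now the charges on the carbons at the reacting ends. At the carbon of the nitrile imine, the charge on C1 at the transition state of path 2, -0.06 e, is more negative than that at the transition state of path 1, -0.03 e. On the alkyne carbons, path 1 shows -0.04 e on C2 at the transition state of path 1 and -0.06 e on C9. Path 2 shows -0.09 e on C9 at the transition state of path 2 and -0.03 e on C2.

And the product end of each path? The reaction energy in electronic energy between the separate, relaxed molecules of the two sides at ωB97M-V/def2-TZVP//B3LYP-D3(BJ)/def2-SVP in the gas phase on path 1, -116.2 kcal/mol, and that on path 2, -116.2 kcal/mol, are about the same.

One check remains, with the method behind the geometries: the barrier in electronic energy above the separated molecules at B3LYP-D3(BJ)/def2-SVP in the gas phase on path 1, -5.1 kcal/mol, is lower than that on path 2, 0.7 kcal/mol.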